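`C/[CH:7]=[CH:4]\CO.N#Cc1cccc([C:9](=[O:2])[O:10][OH:6])c1>>C[C@@H:7]1[C@H:4](CO)[O:6]1.N#Cc1cccc([C:9]([OH:2])=[O:10])c1`

`C/[CH:7]=[CH:4]\Br.N#Cc1cccc([C:9](=[O:2])[O:10][OH:6])c1>>C[C@@H:7]1[C@H:4](Br)[O:6]1.N#Cc1cccc([C:9]([OH:2])=[O:10])c1`

As drawn, from left to right, either reaction is an epoxidation of an alkene by a peracid (the Prilezhaev reaction).

The single change between the two structures is the group on C4: the hydroxymethyl member carries a hydroxymethyl group there, the bromo member a bromine atom. All else in the two drawings is shared. In each alkene, C7 and C4 are joined by a double bond; C7 bears a methyl group and one hydrogen, and C4 bears one hydrogen beside the varied group. The oxidant in both reactions is one peracid, a benzene ring with a cyano group meta to the peracid function. In that function C9 is double-bonded to O2 and single-bonded to O10, O10 is bonded to O6, and O6 bears H6. In both reactions C7-O6 and C4-O6 form, and O6-O10 and O6-H6 break. H6-O2 forms. C7-C4 drops to a single bond, as does C9-O2, and O10-C9 rises to a double bond. The varied group stands directly on a reacting atom: C4 is one of the two alkene carbons that receive O6. The products are an epoxide, a three-membered ring of C7, C4 and O6 that keeps the methyl group on C7 and the varied group on C4, and a cyano-substituted benzoic acid, shared by both members, in which C9 bears O10 as its carbonyl oxygen and O2 as its hydroxyl oxygen, with the former H6 on O2.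

Both media are asked on one set of geometries, optimised in the gas phase; both members' barriers are counted from the separated molecules; at 1.0 kcal/mol or less a gap counts as too close to call; all barriers here are electronic energies from one level, B3LYP-D3(BJ)/def2-SVP.

In the gas phase, the hydroxymethyl member has a barrier of 4.1 kcal/mol and the bromo member one of 12.5 kcal/mol; the gap is 8.4 kcal/mol, and the lower barrier is the hydroxymethyl member's.

In a conductor-like polarizable continuum model of toluene one finds a barrier of 4.5 kcal/mol for the hydroxymethyl member and of 11.7 kcal/mol for the bromo member; between the two lies a gap of 7.2 kcal/mol, the hydroxymethyl member being the lower.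

With the change of medium the hydroxymethyl member's barrier moves by +0.4 kcal/mol and the bromo member's by -0.8 kcal/mol; the gap, the bromo member's barrier less the hydroxymethyl member's, goes from +8.4 kcal/mol to +7.2 kcal/mol: a move of 1.2 kcal/mol.

With 549 pairs of 402 reactions of this class counted, by size, the median move is 0.8 kcal/mol for a barrier and 0.3 kcal/mol for a gap, and eight gaps of ten move by 0.7 kcal/mol or less; of the 388 pairs whose gap is called in the gas phase, the order is kept in the conductor-like model of toluene by 357, turned round by none and too close to call for 31; the count holds this pair too.

Where a further pair of the class comes in, the gap in the gas phase carries over to the conductor-like model of toluene as it is, within 0.7 kcal/mol in eight cases of ten; a barrier by itself moves by 0.8 kcal/mol in the median, at least twice as far as a gap (0.3 kcal/mol); the 0.7 kcal/mol comes from the spread of the gaps' moves and holds nothing of the error of the continuum model.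

For this pair the gap's move is 1.2 kcal/mol: beyond the 0.7 kcal/mol of eight in ten; the hydroxymethyl member has the lower barrier in the gas phase and in the conductor-like model of toluene alike: the order holds.

How often such an estimate holds was counted on some computed cases of the class; for further cases it may hold less often.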